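In `CCC/[CH:1]=[CH:4]\[O:6][CH2:3][CH:2]=[CH2:8]` the oxygen O6 joins two unsaturated units. On one side stands a vinyl unit, C4 bonded to O6 and doubly bonded to C1, and C1 carries a propyl group that is drawn on the same side of the double bond as O6. On the other side stands an allyl unit: the methylene C3 is bonded to O6, C2 is the middle carbon, and C8 is the terminal methylene. The product `CCC[C@@H:1]([CH2:8][CH:2]=[CH2:3])[CH:4]=[O:6]` is an aldehyde in which C1 bears the propyl group, the formyl carbon C4 and the allyl chain. Reading one structure against the other gives the list of changes. C1-C8 forms. O6-C3 breaks. C4-O6 rises to a double bond, and C3-C2 rises to a double bond. C1-C4 drops to a single bond, and C2-C8 drops to a single bond. The six reacting atoms close a ring of six atoms at the transition state, and its shape is a boat.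

From the structures alone, the forecaster reasoned that a pericyclic reorganisation around six atoms should have one transition state and no intermediate, so that the path would run in a single stage. The forecaster judged the propyl group on C1 too weakly polarising to split the event into separate steps. On the sequence, the forecaster argued that the breaking of the carbon-oxygen bond is the costly part, and it reasoned that this bond would be stretched while the two carbon termini were still apart. The breaking was therefore expected to run ahead of the making. The forecaster assumed a product considerably more stable than the reactant, so the transition state was expected to be early. For the height, the forecaster pictured a usual allyl vinyl ether barrier, and it thought that the boat shape would add a penalty to it.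

Two conventions are needed to follow the path: by bond order is meant the Wiberg bond order in the IAO basis, and barriers are counted from the minimum at the reactant end of the path; unless something else is named they are given in electronic energy, in the gas phase, at B3LYP-D3(BJ)/def2-SVP. The place to look on the way up is the pair of atoms at each open end of the ring, O6 with C3 and C1 with C8: 26% into the stretch of the path in which the bonds change, the electronic energy at B3LYP-D3(BJ)/def2-SVP in the gas phase stands at 27.8 kcal/mol above the minimum at the reactant end of the path; C1-C8 is 2.62 Å long (bond order 0.13), O6-C3 is 1.85 Å long (0.56). Where does the top lie? In the calculation the transition state comes at 39% of the stretch of the path in which the bonds change. Position of the saddle point: the blind forecast that the transition state would be early does not hold: judged by how far the bond changes have come, the transition state is central. The climb comes out as a barrier of 29.9 kcal/mol in electronic energy above the minimum at the reactant end of the path at B3LYP-D3(BJ)/def2-SVP in the gas phase, and a single-point energy on the same geometry yields a barrier of 36.3 kcal/mol in electronic energy above the minimum at the reactant end of the path at ωB97M-V/def2-TZVP//B3LYP-D3(BJ)/def2-SVP in the gas phase. As for the height, the blind forecast of 33.0 kcal/mol for the barrier in electronic energy above the minimum at the reactant end of the path at B3LYP-D3(BJ)/def2-SVP in the gas phase was 3.1 kcal/mol too high. Beyond the top the same two contacts remain the ones to watch, now on the product side: 74% into the stretch of the path in which the bonds change, the electronic energy at B3LYP-D3(BJ)/def2-SVP in the gas phase stands at 17.7 kcal/mol above the minimum at the reactant end of the path; C1-C8 is 2.05 Å long (bond order 0.68), O6-C3 is 2.37 Å long (0.07). How are the two changes spaced along the stretch? O6-C3 reaches half of its change at 32% of the stretch of the path in which the bonds change, whereas C1-C8 reaches half of its change at 58% of that stretch. On the sequence of the two bonds, the blind forecast that O6-C3 would change before C1-C8 along the path holds: along the path O6-C3 changes before C1-C8. The forecast that the path would run in one stage holds: the path has a single stage.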